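Start with the groups on the reacting atoms, as drawn: `OC[CH:7]=[O:6].C[CH:4](C)[CH2:8][OH:1]>>C[CH:4](C)[CH:7](CO)[OH:6].[O:1]=[CH2:8]`. In this step a carbon-carbon bond forms, a hydrogen-oxygen bond forms, a carbon-carbon bond breaks, a hydrogen-oxygen bond breaks, a carbon-oxygen single bond becomes a double bond and a carbon-oxygen double bond becomes a single bond; the steps of its class, steps that start from two molecules, taken from a public data set and computed anew, all share this pattern of bonds between the same elements. Of a structure only the changing bonds, and which of them have an atom in common, decide on membership; 10 non-hydrogen atoms is the largest member's size. One molecule is glycolaldehyde: C7 is its aldehyde carbon, double-bonded to O6, and it carries one hydrogen and a hydroxymethyl group. The other is isobutanol, a primary alcohol. Its C8 is a methylene carbon bearing the hydroxyl oxygen O1, whose hydrogen is H1, and C8 is bonded to C4, a methine carbon with two methyl groups. C4 swaps one carbon neighbour for another: C4-C8 breaks and C4-C7 forms. H1 swaps one oxygen for another: O1-H1 breaks and H1-O6 forms. C7-O6 drops to a single bond, and C8-O1 rises to a double bond. At the saddle point the reacting atoms form a ring of six atoms: C4, C7, O6, H1, O1 and C8. Two molecules come out. One is formaldehyde, made of C8 and O1 with the two hydrogens of the methylene carbon. The other is a diol, with a new secondary hydroxyl group on C7 and an isopropyl group on the same carbon. Geometries from B3LYP-D3(BJ)/def2-SVP; on them electronic energies in the gas phase, barriers from the separated molecules. 74.8 kcal/mol at M06-2X/def2-TZVP, 76.6 kcal/mol at ωB97M-V/def2-TZVP: this step's barrier moves by +1.8 kcal/mol between the two. That move has a median of +1.4 kcal/mol in its class (119 steps computed alike) and runs from -0.2 kcal/mol to +2.2 kcal/mol in eight of ten: this step lies inside that span. The class moves by +1.4 kcal/mol in the median, by less than its allowance; on a single step the median may help or not; the barrier at ωB97M-V/def2-TZVP of a next step computed alike is estimated by its barrier at M06-2X/def2-TZVP with the class's median added, give or take 1.6 kcal/mol: the sum lay that near in eight of ten or more of the steps counted. Left as it stands, this step's 74.8 kcal/mol at M06-2X/def2-TZVP lies 1.8 kcal/mol from its barrier at ωB97M-V/def2-TZVP; the sum with the median, 76.2 kcal/mol, is 0.4 kcal/mol off, within the allowance. This step belongs to the 119 steps counted.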